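Which bonds have to be made and broken in `[O:5]1[O:3][O:9][CH2:4][CH2:1]1>>[O:5]=[CH2:1].[O-:3][O+:9]=[CH2:4]`?

As drawn, from left to right, this step is a cycloreversion of a primary ozonide to a carbonyl oxide and a carbonyl compound.

C4-C1 breaks and O3-O5 breaks, and no pair of atoms that stood apart is joined.

What is the reactant? It is a five-membered ring in which three oxygens, O5, O3 and O9, stand in a row, with two carbons, C4 on O9 and C1 on O5, closing it.

What do the two fragments become? C1 and O5 make up formaldehyde, `[CH2:1]=[O:5]`, and O5-C1 rises to a double bond. C4, O9 and O3 make up the carbonyl oxide `[CH2:4]=[O+:9][O-:3]`, and C4-O9 rises to a double bond; O9 carries a formal positive charge and the terminal O3 a formal negative one.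

What sits at the reacting atoms? Each of the carbons C1 and C4 bears two hydrogens as its only substituents.

The structures are the gas-phase ones throughout, and a solvent model is laid on them in single-point calculations; the barriers told here are electronic energies, all at B3LYP-D3(BJ)/def2-SVP; the zero of every barrier is the reactant at its lowest located minimum.

This step's barrier stands at 19.0 kcal/mol in the gas phase and at 17.2 kcal/mol in a conductor-like polarizable continuum model of toluene; that makes a shift of -1.8 kcal/mol.

With 32 steps of this class counted, this change of medium moves the barrier by -1.6 kcal/mol in the median; -1.8 kcal/mol to -1.2 kcal/mol covers eight of ten steps; this step belongs to those counted and lies at the lower edge of that span.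

Where a further step of this class comes in, take 1.6 kcal/mol off its barrier in the gas phase to estimate the one in the conductor-like model of toluene, the margin being 0.4 kcal/mol, the span's greatest distance from the median; the margin takes up the spread of the shift: how near a continuum model comes to a real solvent is another matter.

Taking this step as the case, 19.0 kcal/mol less 1.6 kcal/mol is 17.4 kcal/mol; the calculation in the conductor-like model of toluene gives 17.2 kcal/mol, so that 0.2 kcal/mol lies between the two, inside the margin; without the 1.6 kcal/mol of the rule the gap is 1.8 kcal/mol.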